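`CC(C)O[C@H:6]1[CH:7]=[CH:4][S:5]1`

The left-hand structure carries one substituent. An isopropoxy group sits on C6 through its ether oxygen, and C6 also bears one hydrogen. C6 is bonded to S5 on one side and to C7 on the other. C7 and C4 each bear one hydrogen and are joined by a double bond, and C4 is bonded to S5. The sulfur S5 carries no group of its own, so the isopropoxy group stands on a reacting atom, next to the sulfur. The reactant holds a four-membered ring of three carbons and one sulfur. The step as drawn is `CC(C)O[C@H:6]1[CH:7]=[CH:4][S:5]1>>CC(C)O/[CH:6]=[CH:7]/[CH:4]=[S:5]`.

The step drawn here, read from left to right, is a four-electron ring opening of a 2H-thiete.

What must change can be read across the arrow. S5-C6 breaks, so the ring is gone and the product is an open chain. S5-C4 rises to a double bond. C7-C6 rises to a double bond. C4-C7 drops to a single bond. The chain runs from the isopropoxy oxygen through C6, C7 and C4 to S5, a terminal sulfur with a double bond to C4. The isopropoxy group stays on C6 throughout.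

Does the path pass through more than one stage between these two structures? The path runs in one stage.

What is there to look at along the path? The ring bond S5-C6 is the one that breaks, between the sulfur and the carbon that bears the isopropoxy group. Barriers are counted from the minimum at the reactant end of the path; unless something else is named they are given in electronic energy, in the gas phase, at B3LYP-D3(BJ)/def2-SVP. By bond order is meant the Wiberg bond order in the IAO basis. Take S5-C6 on the climb toward the transition state. 24% into the stretch of the path in which the bonds change, the electronic energy at B3LYP-D3(BJ)/def2-SVP in the gas phase stands at 3.9 kcal/mol above the minimum at the reactant end of the path; S5-C6 is 2.20 Å long (bond order 0.72).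

Where along the stretch of changing bonds does the transition state lie? The transition state comes at 53% of the stretch of the path in which the bonds change. Judged by how far the bond changes have come, the transition state is central. How far has S5-C6 come at that place? S5-C6 is half changed at 53% of the stretch of the path in which the bonds change.

How high is the transition state above the reactant? The calculation gives a barrier of 6.6 kcal/mol in electronic energy above the minimum at the reactant end of the path at B3LYP-D3(BJ)/def2-SVP in the gas phase. Beside it stands a barrier of 11.9 kcal/mol in electronic energy above the minimum at the reactant end of the path at ωB97M-V/def2-TZVP//B3LYP-D3(BJ)/def2-SVP in the gas phase.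

What remains of the link between the sulfur and C6 once the transition state is passed? The atoms to look at are still S5 and C6, now beyond the transition state. 98% into the stretch of the path in which the bonds change, the electronic energy at B3LYP-D3(BJ)/def2-SVP in the gas phase stands at 1.0 kcal/mol below the minimum at the reactant end of the path; S5-C6 is 2.78 Å long (bond order 0.17). At 98% of that stretch the path is not yet at its end: the energy there lies 15.2 kcal/mol above the minimum at the product end of the path. The whole step comes with a -16.2 kcal/mol reaction energy in electronic energy between the minima at the two ends of the path at B3LYP-D3(BJ)/def2-SVP in the gas phase.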